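Student: What has to happen to the atoms in `C1CO[B:6]([CH2:2][C:5]#[CH:3])O1.c1coc([CH:9]=[O:1])n1>>c1coc([C@H:9]([CH:3]=[C:5]=[CH2:2])[O:1][B:6]2OCCO2)n1`?

Tutor: Two bonds have to be made, C3-C9 and B6-O1, and one has to be broken, C2-B6. As drawn, from left to right, this step is a propargylboration of an aldehyde, in which the far end of the triple bond takes the carbonyl carbon over a ring of six. Take the left side one molecule at a time. The boron compound `[CH:3]#[C:5][CH2:2][B:6]1OCCO1` is a cyclic boronic ester: B6 stands in a five-membered ring with two oxygen atoms, and its one carbon substituent is a propargyl group, bonded to B6 through the methylene carbon C2. The triple bond of that group lies between C5 and C3, and C3 is the terminal carbon, bearing one hydrogen. The partner `[O:1]=[CH:9]c1ncco1` is an aldehyde on an oxazole: C9 bears one hydrogen, is double-bonded to O1, and is attached to the ring carbon between the ring oxygen and the ring nitrogen. The right side is the single molecule `[CH2:2]=[C:5]=[CH:3][C@H:9]([O:1][B:6]1OCCO1)c1ncco1`. The new C3-C9 bond joins the former terminal carbon to the former carbonyl carbon. C9 is now a stereocentre, drawn with one configuration. O1-C9 drops to a single bond, and the new B6-O1 bond makes O1 the link between C9 and boron. B6 now bears three oxygen atoms and no carbon. With C2-B6 lost, C2 is a terminal methylene. C5-C2 rises to a double bond. C3-C5, triple on the left, is a double bond on the right, and C3, C5 and C2 form an allene with C5 in its middle.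

The class is one in which two molecules become one; both reaction energies are differences between the separate, relaxed molecules of the two sides, product side less reactant side; everything here is at B3LYP-D3(BJ)/def2-SVP in the gas phase, the geometries and harmonic frequencies too; each species counts as an ideal gas at 1 atm, 298.15 K; what is called the entropy term is minus the temperature times the change of entropy: plus where entropy is lost, minus where it is gained. A correction of +16.4 kcal/mol leads from this step's reaction energy of -44.2 kcal/mol in electronic energy to -27.8 kcal/mol in free energy. The entropy term, taken alone, is +14.0 kcal/mol: joining two molecules into one turns translation and rotation into vibration; what is left of the correction, +2.4 kcal/mol, is zero-point energy and thermal enthalpy. For the 30,148 computed steps of whatever class in which two molecules become one, the largest with 28 non-hydrogen atoms, +18.1 kcal/mol is the median correction, and from +16.0 kcal/mol to +19.8 kcal/mol lie four in five; for a step whose class is not counted, that gives the rule by the count of molecules: electronic reaction energy plus 18.1 kcal/mol, margin 2.1 kcal/mol. The margin is too narrow for some kinds of joining, though, whose correction is only about 15 kcal/mol. Among 48 counted steps of this class the median correction is +16.4 kcal/mol; +14.9 kcal/mol to +17.6 kcal/mol holds four in five; this step lies inside that range. The class's rule gives a further step's reaction energy in free energy as its electronic reaction energy plus 16.4 kcal/mol, and its margin is 1.5 kcal/mol, and at least four in five of the counted corrections lie that near the median; neither margin says how accurate a reaction energy is at this level: each measures the spread of the correction. For this step the estimate by the count of molecules is -26.1 kcal/mol, the computed value -27.8 kcal/mol: 1.7 kcal/mol away, inside the count's margin of 2.1 kcal/mol. The class's rule on this step: -44.2 kcal/mol plus 16.4 kcal/mol gives -27.8 kcal/mol, which is the computed value to the tenth; of the two the class's rule lands nearer.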